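`O=[N+]([O-])c1cccc(/[CH:7]=[CH:3]/[CH2:4][SiH3:2])c1`

The bond to make is Si2-C7 and the bond to break is Si2-C4, and the drawn reaction carries both: `O=[N+]([O-])c1cccc(/[CH:7]=[CH:3]/[CH2:4][SiH3:2])c1>>O=[N+]([O-])c1cccc([C@H:7]([CH:3]=[CH2:4])[SiH3:2])c1`. The step drawn here, read from left to right, is a 1,3-silyl shift of an allylsilane.

On the left stands a benzene ring with two substituents in a meta relationship: a nitro group and a three-carbon chain. C7 is the chain carbon joined to the ring. It carries one hydrogen and is double-bonded to C3, and the chain is drawn trans across that double bond. C3 carries one hydrogen and is joined to C4, a methylene carbon that holds the silyl group through Si2, a silicon with three hydrogens of its own. On the right stands an isomer of that molecule. Si2 passes from C4 to C7. C7 now carries four different groups: the aryl ring, one hydrogen, the silyl group and a vinyl group built from C3 and C4. That makes C7 a stereocentre, and the product is drawn as one configuration at it. C3-C7 drops to a single bond. C4-C3 rises to a double bond. C4 ends up as a terminal methylene carbon with two hydrogens.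

Both levels are run on one set of geometries, from B3LYP-D3(BJ)/def2-SVP; a reaction energy is the difference between the reactant and the product, each at its lowest located minimum; the energies are electronic, in the gas phase. From B3LYP/def2-SVP to B3LYP-D3(BJ)/def2-SVP this step's reaction energy goes from 8.8 kcal/mol to 6.6 kcal/mol; that is a shift of -2.2 kcal/mol. In this class, with 227 steps counted, shifts run from -2.8 kcal/mol to -0.7 kcal/mol in eight cases of ten, with a median of -2.0 kcal/mol; this step is among those counted and lies inside that span. On a further step of the class, its reaction energy at B3LYP/def2-SVP less 2.0 kcal/mol stands for the one at B3LYP-D3(BJ)/def2-SVP; 1.3 kcal/mol is the margin, that span's farthest reach from its median; such a margin covers the move from one level to the other and says nothing of the error left at the second. Applied to this step, the rule turns 8.8 kcal/mol into 6.8 kcal/mol (less 2.0 kcal/mol), against 6.6 kcal/mol at B3LYP-D3(BJ)/def2-SVP, a gap of 0.2 kcal/mol, inside the margin.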